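What changes in this step? `[Pd+:5]<-1<-2([c:6]3c(Cl)cc4c(c3)C(=O)/C(=C/c3cc(c(O)c(OC)c3)Br)C4=O)(<-[CH:1](C(OC)=O)=[CH2:2]1)<-[P:3](CC[P:4]2(C(C)C)C(C)C)(C(C)C)C(C)C>>[Pd+:5]<-1<-2(<-[P:3](C(C)C)(C(C)C)CC[P:4]1(C(C)C)C(C)C)[C@H:1]([CH2:2][c:6]12cc2c(C(/C(=C\c3cc(OC)c(c(c3)Br)O)C2=O)=O)cc1Cl)C(OC)=O`. As drawn, C6-C2 forms, Pd5-C2 breaks and Pd5-C6 loosens. In kind, the step is an insertion of an alkene into a bond between cationic palladium and an aryl carbon. What sits on the metal? At the start Pd5 bears bis(diisopropylphosphino)ethane. I also see the aryl on C6 and the alkene C1-C2 held side-on. C1 carries a methyl ester, and C2 is its unsubstituted end. The energies and structures come from OrbMol v2, which is a neural network potential. I look at the aryl now. A chlorine sits on the ring carbon bonded to C6. The same ring carries a fused dione, and an exocyclic alkene links that dione to a bromophenol ring with a methoxy group. I return to the metal. The alkene starts in the plane of the other ligands, so no turn from an upright form is in the barrier. At the start C6 stands across Pd5 from P3, at the end C1 from P4; forms with the ligands rearranged were left out. The system holds a single positive charge overall, with no counterion. At the end C6 still fills a site on Pd5, and the drawing gives this looser hold as an arrow.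

The forecaster was given the drawing, the kind of step, the method and a note on the starting form, and no number. The forecaster took the palladium as a cationic square-planar centre and began the count from a reactive arrangement, with the strongly donating phosphine opposite the aryl carbon weakening that bond somewhat. The forecaster sent the aryl to the unsubstituted end of the electron-poor acrylate, which left palladium next to the ester, the favoured electronic sense. The forecaster judged that the dione and chlorine made the aryl a weaker migrating group than a plain phenyl, and that this pushed the barrier up slightly. Against that, the forecaster reasoned that the ortho chlorine twisted the ring out of the plane, which suited its entry into the saddle point, and that the isopropyl groups crowded the start, a strain that eased as the aryl moved away. The forecaster settled on a moderate barrier. At the transition state the forecaster pictured the aryl keeping much of its contact with the metal through its sigma lobe, its bond to palladium stretched only modestly. The forecaster called the step exothermic, a carbon-carbon pi bond traded for a sigma bond, tempered by a vacant site in the product that only weak contact with the ring, chlorine or a carbonyl oxygen stabilised.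

Now the calculation. I take the forming bond first. C6-C2 is 2.62 Å in the reactant form, 2.04 Å in the transition state and 1.52 Å in the product form. The guess of 2.03 Å for C6-C2 in the transition state came out 0.01 Å too short. Next I check the aryl on the metal. Pd5-C6 is 2.07 Å in the reactant form and 2.14 Å in the transition structure. The guess of 2.13 Å for Pd5-C6 at the saddle proved 0.01 Å too short. Then I follow the alkene. Pd5-C2 is 2.34 Å in the reactant form, 2.32 Å in the transition state and 2.75 Å in the product form. At the transition state Pd5-C1 is 2.16 Å, in the product form 2.07 Å. In the reactant form C1-C2 is 1.36 Å, at the transition state 1.42 Å, in the product form 1.54 Å. I finish the geometry with the phosphorus atoms. Pd5-P3 is 2.39 Å in the reactant form, 2.32 Å in the transition state and 2.25 Å in the product form. Pd5-P4 comes to 2.32 Å at the saddle, against 2.30 Å in the reactant form and 2.39 Å in the product form. OrbMol v2 aims to copy ωB97M-V/def2-TZVPD, and a small network taught at that level on like steps corrected the electronic energies. Now I turn to the energies. Barriers count from the first minimum, in gas-phase electronic energy. I find a 7.0 kcal/mol barrier. The barrier comes from a single starting conformer. For the barrier the forecast came to 15.0 kcal/mol, 8.0 kcal/mol too high. The second minimum sits 15.5 kcal/mol below the first. The forecast of -12.0 kcal/mol for end minus start ended up 3.5 kcal/mol too high. Last, I note a barrier that comes to 22.5 kcal/mol for the way back.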